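Here is the step I am looking at, `Fc1cccc([C:1](=[O:7])[N-:4][N+:8]#[C:5]c2ccccc2)c1>>Fc1cccc(-[c:1]2[o:7][c:5](-c3ccccc3)[n:8][n:4]2)c1`: which bonds change, and how far along its path does the saddle point lie?

Start with the bonds. One new bond has to be made, C5-O7, and no link between two atoms is cut outright. Three bonds present on both sides change their order. Draw the product ring with localised bonds and you can read them off. C1-O7 drops to a single bond. C5-N8, drawn as a triple bond in the reactant, drops to a double bond. N4-C1 rises to a double bond.

Now take the two molecules as drawn. The reactant is `O=C([N-][N+]#Cc1ccccc1)c1cccc(F)c1` and the product is `Fc1cccc(-c2nnc(-c3ccccc3)o2)c1`. As drawn, from left to right, this step is a ring closure of an N-acyl nitrile imine to a 1,3,4-oxadiazole.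

Read the reactant as an open chain of five atoms. O7 is double-bonded to C1, C1 is singly bonded to N4, N4 is bonded to N8, and N8 is triple-bonded to C5. N4 carries a formal negative charge and N8 a formal positive charge, and the molecule as a whole is neutral. The two ends of this chain are O7 and C5. Join them, and a ring closes.

The product holds one new five-membered ring, made of one oxygen, two nitrogens and two carbons. Going round it, you meet C1, O7, C5, N8 and N4, and then C1 again. N4 and N8 stay joined to each other throughout, and the product carries no formal charges.

Next, see what the reacting atoms bear. C5 carries a plain phenyl ring, on both sides of the arrow. C1 carries a phenyl ring as well, and that ring has a fluorine at a meta position, so the fluorine stands on the ring and away from the reacting atoms. O7, N4 and N8 carry no group at all, and none of the five reacting atoms bears a hydrogen. The new bond therefore joins the oxygen on the fluorophenyl side of the chain to the carbon on the phenyl side.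

Energies are electronic, at B3LYP-D3(BJ)/def2-SVP in the gas phase, counted from the minimum at the reactant end of the path; how far a bond has come means the share made of its change in Wiberg bond order between the path's two ends. The step has a barrier of 6.6 kcal/mol and a reaction energy of -31.6 kcal/mol. The saddle point has C5-O7 at 2.30 Å (bond order 0.21). The forming bond has come 16% of its way at the saddle point; the 44 steps of its class computed alike show a median of 16%, eight of ten between 16% and 17%: this step lies at the lower edge of that span, within a point of its end. Cut in two at their median reaction energy, -31.9 kcal/mol, these steps stand so: the more downhill half has its saddle points at a median of 16%, the other half at 17%: within a point of each other: in this class the two halves do not part; this step is of the less downhill half. Three classes, computed alike and ordered by their median reaction energies, each with that median and, behind it, the median of how far the bonds have come at its saddle points: this step's own class, 44 steps: -31.9 kcal/mol, 16%; 39 steps of the kind a 1,3-dipolar cycloaddition of a nitrone to an imine: -12.6 kcal/mol, 44%; 159 steps of the kind a loss of dihydrogen from a five-membered ring (a 1,4-elimination across the ring): +9.0 kcal/mol, 47%. On a next step of this step's class allow for one point to either side of the class's median: eight of ten or more of its steps lie within that. B3LYP-D3(BJ)/def2-SVP puts this step's reaction energy too high: on the same geometries ωB97M-V/def2-TZVP gives -40.2 kcal/mol. At ωB97M-V/def2-TZVP the median reaction energy for this step's class would be about -41 kcal/mol in place of -31.9 kcal/mol.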